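`O=C(C(F)(F)F)[C:3]#[N+:7][S-:1].FC(F)(F)Oc1ccc([C:6]#[N:2])cc1`

On the left, C3 carries a carbonyl group, whose other side holds a trifluoromethyl group, and C3 is triply bonded to N7. N7 bears a formal plus charge and is joined to S1, which bears a formal minus charge. In the other molecule, C6 and N2 make up a cyano group on a benzene ring, with a trifluoromethoxy group at the opposite ring position. The reaction as drawn is `O=C(C(F)(F)F)[C:3]#[N+:7][S-:1].FC(F)(F)Oc1ccc([C:6]#[N:2])cc1>>O=C(C(F)(F)F)[c:3]1[n:7][s:1][c:6](-c2ccc(OC(F)(F)F)cc2)[n:2]1`. As drawn, from left to right, this step is a 1,3-dipolar cycloaddition of a nitrile sulfide to a nitrile. Two bonds form: C3-N2 and S1-C6. The product holds a five-membered ring.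

What has to be known before anyone quotes a barrier for this step? How high does the saddle point stand, in which kind of energy, and counted from what? Does each choice move the figure, and in which direction?

The convention has to be fixed at the outset: energies are given in electronic energy at ωB97M-V/def2-TZVP//B3LYP-D3(BJ)/def2-SVP in the gas phase, unless something else is named, and a barrier is counted from the separated molecules. On that footing, the step has a barrier of 7.5 kcal/mol in electronic energy above the separated molecules at ωB97M-V/def2-TZVP//B3LYP-D3(BJ)/def2-SVP in the gas phase.

Is that the figure to quote? The zero-point term is the first thing to check. The saddle point then stands at a barrier of 8.1 kcal/mol in electronic energy with zero-point energy above the separated molecules at ωB97M-V/def2-TZVP//B3LYP-D3(BJ)/def2-SVP in the gas phase. As a cross-check, going from electronic energy to electronic energy with zero-point energy at B3LYP-D3(BJ)/def2-SVP in the gas phase moves the barrier, counted from the separated molecules, by 0.6 kcal/mol, which counts as about the same.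

What about enthalpy? The calculation arrives at a barrier of 7.9 kcal/mol in enthalpy above the separated molecules at ωB97M-V/def2-TZVP//B3LYP-D3(BJ)/def2-SVP in the gas phase. As a further cross-check, going from electronic energy to enthalpy at B3LYP-D3(BJ)/def2-SVP in the gas phase moves the barrier, counted from the separated molecules, by 0.4 kcal/mol, which counts as about the same.

The free energy of activation is the difference in Gibbs free energy between the saddle point and the separated reactants, each taken in a stated standard state. Does this change the picture? The harmonic treatment yields a barrier of 21.3 kcal/mol in free energy (harmonic, 1 atm) above the separated molecules at ωB97M-V/def2-TZVP//B3LYP-D3(BJ)/def2-SVP in the gas phase. Seen as a shift, going from electronic energy to free energy (harmonic, 1 atm) at B3LYP-D3(BJ)/def2-SVP in the gas phase raises the barrier, counted from the separated molecules, by 13.8 kcal/mol.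

Can the harmonic treatment of the low modes be trusted here without a check? Their treatment after Grimme brings a barrier of 22.6 kcal/mol in free energy (low modes after Grimme, 1 atm) above the separated molecules at ωB97M-V/def2-TZVP//B3LYP-D3(BJ)/def2-SVP in the gas phase.

One choice remains open: the standard state. The harmonic route now ends at a barrier of 19.5 kcal/mol in free energy (harmonic, 1 M) above the separated molecules at ωB97M-V/def2-TZVP//B3LYP-D3(BJ)/def2-SVP in the gas phase. The route with the low modes after Grimme ends at a barrier of 20.7 kcal/mol in free energy (low modes after Grimme, 1 M) above the separated molecules at ωB97M-V/def2-TZVP//B3LYP-D3(BJ)/def2-SVP in the gas phase.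

Where does the step lead once the saddle point is passed? The step has a -46.3 kcal/mol reaction energy in electronic energy between the minima at the two ends of the path at B3LYP-D3(BJ)/def2-SVP in the gas phase. The path shows a -55.3 kcal/mol reaction energy in electronic energy between the minima at the two ends of the path at ωB97M-V/def2-TZVP//B3LYP-D3(BJ)/def2-SVP in the gas phase.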